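`C/[N:1]=[N+:5](\C)[N-:4]c1ccc(Br)cc1.Br[C:8]#[CH:9]>>C[N:1]1[N:5](C)[N:4](c2ccc(Br)cc2)[CH:9]=[C:8]1Br`

`C/[N:1]=[N+:5](\C)[N-:4]c1ccccc1.Br[C:8]#[CH:9]>>C[N:1]1[N:5](C)[N:4](c2ccccc2)[CH:9]=[C:8]1Br`

The two reactions shown share their class: either one, taken from left to right as drawn, is a 1,3-dipolar cycloaddition of an azimine to an alkyne.

The single change between the two structures is the group on N4: the 4-bromophenyl member carries a benzene ring with a bromine atom opposite the ring carbon bonded to N4, and the phenyl member carries a benzene ring with a hydrogen atom at that position. Each left-hand side holds two molecules. One is the azimine, an open chain of three nitrogen atoms: N1 bears a methyl group and is doubly bonded to N5, N5 bears a methyl group and a formal positive charge, and N4 bears the varied group and a formal negative charge. The other molecule is the alkyne, with a triple bond between C8 and C9, a bromine atom on C8 and a hydrogen atom on C9. Each right-hand side is one molecule, a five-membered ring of N1, N5, N4, C9 and C8. Two new bonds appear in this ring: N1-C8 and N4-C9. N1-N5 drops to a single bond. The bond between C8 and C9 is a double bond on the right-hand side. The formal charges on N5 and N4 are gone. On each side, the varied group sits directly on N4, one of the atoms that gains a bond, and the bromine atom of the 4-bromophenyl member lies further off, on the far edge of the benzene ring.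

Lower means more negative or less positive, and a lower member is named only where the two differ by more than 1.0 kcal/mol; neither kind of energy has structures of its own: structures and harmonic frequencies are those of B3LYP-D3(BJ)/def2-SVP; the four reaction energies are computed at B3LYP-D3(BJ)/def2-SVP for the gas phase; either member's reaction energy is a difference between the separate, relaxed molecules of the two sides: right-hand side less left-hand side; in the zero-point-corrected energy each molecule's electronic energy is raised by the zero-point energy of its harmonic vibrations.

In electronic energy the reaction energy of the 4-bromophenyl member is -60.4 kcal/mol and that of the phenyl member -71.4 kcal/mol: the phenyl member is lower in reaction energy by 11.0 kcal/mol.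

For the reaction energy in the zero-point-corrected energy the calculation returns -56.9 kcal/mol for the 4-bromophenyl member and -67.5 kcal/mol for the phenyl member, so that the phenyl member lies 10.6 kcal/mol lower.

Subtracting the 4-bromophenyl member's reaction energy from the phenyl member's gives the energy of a formal exchange: the phenyl member's reaction forwards, the 4-bromophenyl member's backwards.

The 4-bromophenyl member's reaction energy shifts by +3.5 kcal/mol between electronic energy and the zero-point-corrected energy; the phenyl member's shifts by +3.9 kcal/mol; the difference between the two changes by 0.4 kcal/mol, from -11.0 kcal/mol to -10.6 kcal/mol.

For 570 pairs from 377 reactions of the class, one reaction energy shifts by 4.0 kcal/mol and a pair's difference by 0.2 kcal/mol (median sizes); in eight pairs out of ten the difference changes by 0.4 kcal/mol at most; for the 447 pairs that can be ranked in electronic energy, the ranking in the zero-point-corrected energy is the same in 431, reversed in none and too close to call in 16; that count includes this pair.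

If a further pair from the class is to be judged, carry the difference in electronic energy over unchanged; eight times out of ten the difference in the zero-point-corrected energy lies within 0.4 kcal/mol of that; in 431 of the 447 ranked pairs the lower member stays the same; one reaction energy alone shifts by 4.0 kcal/mol in the median, at least double the 0.2 kcal/mol of a difference; the accuracy of the harmonic treatment is not what these counts test.

The rule, applied to this pair, misses by 0.4 kcal/mol, within the 0.4 kcal/mol allowed; the ranking is the same both times: the phenyl member lies lower in electronic energy and in the zero-point-corrected energy.

How often such an estimate holds was counted on some computed cases of the class; for further cases it may hold less often.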